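Notes to self, one step: `C[S:7]Cc1ccc(Cl)cc1.C[CH:1](C)[Cl:5]>>C[S@@+:7](Cc1ccc(Cl)cc1)[CH:1](C)C.[Cl-:5]`.

The forecaster pictured S7 attacking C1 from the back side. As drawn, from left to right, this step is a bimolecular alkylation of a sulfide by an alkyl halide to a sulfonium salt. Partner A is `C[S:7]Cc1ccc(Cl)cc1`, which bears S7, and partner B is `C[CH:1](C)[Cl:5]`, which bears C1 and Cl5.

On the drawing, S7-C1 forms and C1-Cl5 breaks. S7 carries a methyl group and a benzyl group, and the ring of that benzyl group has a chlorine para to the benzylic carbon. C1 carries two methyl groups and Cl5. The left side is neutral, and the right side has a positive sulfur and a chloride anion.

The forecaster reasoned that charge would separate along the path. It thought the surrounding medium would ease that cost in part. Sulfur should be a soft, polarizable nucleophile well suited to a saturated carbon. The forecaster expected the chlorinated ring to withdraw some electron density and dull the sulfur somewhat. The two methyl groups on C1 should make the approach from the back side harder than at a primary carbon, and they should raise the barrier. Chloride should be a moderate leaving group. The forecaster concluded that a single figure for the barrier could be named from these effects.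

The forecaster reasoned that a secondary carbon with a heavy nucleophile and a heavy leaving group would keep both partial bonds long at the saddle point. It expected C1-Cl5 to be stretched well past its reactant length. It expected S7-C1 to stay clearly longer than in the sulfonium product. The forecaster argued that chloride would have to be well on its way out with the sulfur bond still developing. It concluded that the transition state would lie somewhat past the midpoint and be late.

Now the calculation, starting with the breaking bond. The path opens with C1-Cl5 measuring 1.86 Å at the reactant end of the path. The optimised saddle point has C1-Cl5 measuring 2.55 Å at the transition state, and the forecast of 2.40 Å for C1-Cl5 came out 0.15 Å too short, which counts as a hit.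

Then the sulfur side. The path finishes with S7-C1 measuring 1.86 Å at the product end of the path. The computed saddle point has S7-C1 measuring 2.66 Å at the transition state. The forecast of 2.50 Å for S7-C1 came out 0.16 Å too short. The three reacting atoms span an angle S7-C1-Cl5 of 151° at the transition state.

By bond order is meant the Wiberg bond order in the IAO basis, by charge the IAO charge, at B3LYP-D3(BJ)/ma-def2-SVP (with p functions on hydrogen). How far have the two bonds come at the saddle point? The optimised structure has S7-C1 with a bond order of 0.29 at the transition state and C1-Cl5 with a bond order of 0.33. S7-C1 has covered 31% of the way to its product bond order, and C1-Cl5 has covered 64% of the way to its product bond order. The two forming and breaking bonds have made 48% of their change in bond order on average, with a synchronicity of 0.65 at the transition state. The blind forecast that the transition state would be late does not hold: the saddle point is central. Along the path the bonds change in one stage.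

Now the energies. The level is ωB97M-V/def2-TZVP//B3LYP-D3(BJ)/ma-def2-SVP (with p functions on hydrogen) in a conductor-like polarizable continuum model of acetonitrile and the energies are given in free energy (low modes after Grimme, 1 M), unless something else is named; a barrier is counted from the complex of the two partners; the geometries were optimised in that medium too. On the orbital side, the gap from the HOMO of partner A to the LUMO of partner B at B3LYP-D3(BJ)/ma-def2-SVP (with p functions on hydrogen), 6.4 eV, is smaller than the gap from the HOMO of partner B to the LUMO of partner A at B3LYP-D3(BJ)/ma-def2-SVP (with p functions on hydrogen), 7.3 eV. For the parts of the climb, the 0.1 kcal/mol of electronic energy to distort partner A, the 23.2 kcal/mol of electronic energy to distort partner B and the electronic interaction energy of -9.5 kcal/mol between them add up to the barrier of 13.8 kcal/mol in electronic energy above the separated molecules at B3LYP-D3(BJ)/ma-def2-SVP (with p functions on hydrogen) in a conductor-like polarizable continuum model of acetonitrile. The overall balance of the step is a reaction energy of -1.6 kcal/mol in free energy (low modes after Grimme, 1 M) between the minima at the two ends of the path at ωB97M-V/def2-TZVP//B3LYP-D3(BJ)/ma-def2-SVP (with p functions on hydrogen) in a conductor-like polarizable continuum model of acetonitrile. The climb comes out as a barrier of 25.7 kcal/mol in free energy (low modes after Grimme, 1 M) above the complex of the two partners at ωB97M-V/def2-TZVP//B3LYP-D3(BJ)/ma-def2-SVP (with p functions on hydrogen) in a conductor-like polarizable continuum model of acetonitrile. The blind forecast of 26.0 kcal/mol for the barrier in free energy (low modes after Grimme, 1 M) above the complex of the two partners at ωB97M-V/def2-TZVP//B3LYP-D3(BJ)/ma-def2-SVP (with p functions on hydrogen) in a conductor-like polarizable continuum model of acetonitrile came out 0.3 kcal/mol too high, which counts as a hit.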